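Let us put the reactant on the board, `CO[C:3]1=[N:5][C:4](=O)[O:7]C1`, and simply read what is attached to what. It is a ring of five atoms. C3 carries a methoxy group, is double-bonded to N5 and is joined to the ring methylene. N5 goes on to C4, the carbonyl carbon, and C4 is tied to the ring oxygen O7, which returns through the methylene to C3. The product is `CO[C:3]1([N:5]=[C:4]=O)C[O:7]1`. There O7, the methylene carbon and C3 make a ring of three atoms, and C3 still has its methoxy group and now holds an isocyanate group through N5.

What has to happen is then easy to list. C4-O7 breaks. C3-O7 forms. C3-N5 drops to a single bond, and C4-N5 rises to a double bond. The reacting atoms C3, N5, C4 and O7 form a ring of four atoms at the transition state.

What would one anticipate from the drawing alone? The forecaster reasoned that cutting O7 loose from C4 would release the isocyanate and would leave positive character on C3. It reasoned that a lone pair of the methoxy oxygen would steady that carbon, so that the oxygen should close on C3 only once the ring had opened. From this the forecaster concluded that the cleavage would come ahead of the closure and that the path would run in two stages through one transition state. The forecaster thought that giving up the five-membered carbamate for a three-membered ring should cost energy, so that the transition state should be late. The forecaster judged that the barrier should be high, since a strong carbon-oxygen bond would have to be pulled apart with no solvent to help.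

Now we walk along the path, and two conventions go on the board beforehand. For the energies, unless something else is named, an energy here is an electronic energy at B3LYP-D3(BJ)/def2-SVP in the gas phase, and a barrier is counted from the minimum at the reactant end of the path. For the bonds, bond orders are Wiberg bond orders in the IAO basis.

Where does the top of the path lie, and where does O7 stand between its two carbons there? In the calculation, the transition state comes at 58% of the stretch of the path in which the bonds change. We look at both distances from O7 at that place: 58% into the stretch of the path in which the bonds change, the electronic energy at B3LYP-D3(BJ)/def2-SVP in the gas phase stands at 57.0 kcal/mol above the minimum at the reactant end of the path; C3-O7 is 1.93 Å long (bond order 0.38), C4-O7 is 2.16 Å long (0.21). Between the two bonds to O7, at the transition state, C3-O7 is less advanced than C4-O7. Regarding the place of the saddle point, the blind forecast that the transition state would be late does not hold: judged by how far the bond changes have come, the transition state is central.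

How high is that top? The path itself has a barrier in electronic energy above the minimum at the reactant end of the path at B3LYP-D3(BJ)/def2-SVP in the gas phase that comes to 57.0 kcal/mol. Beside it, on the same geometries, stands a barrier in electronic energy above the minimum at the reactant end of the path at ωB97M-V/def2-TZVP//B3LYP-D3(BJ)/def2-SVP in the gas phase that comes to 59.3 kcal/mol. The blind forecast of 44.0 kcal/mol for the barrier in electronic energy above the minimum at the reactant end of the path at B3LYP-D3(BJ)/def2-SVP in the gas phase came out 13.0 kcal/mol too low.

Next we ask for the sequence of the two bonds to O7. For the bond that is given up, C4-O7 is half changed at 33% of the stretch of the path in which the bonds change. For the new one, C3-O7 is half changed at 65% of that stretch. On the sequence, the blind forecast that C4-O7 would change before C3-O7 along the path holds: along the path C4-O7 changes before C3-O7. As to how the path is divided, the forecast that the path would run in two stages does not hold: along the path the bonds change in one stage.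

What remains is the product end of the stretch, where we look at the three-membered ring and at the gap between O7 and the isocyanate carbon: 96% into the stretch of the path in which the bonds change, the electronic energy at B3LYP-D3(BJ)/def2-SVP in the gas phase stands at 43.7 kcal/mol above the minimum at the reactant end of the path; C3-O7 is 1.53 Å long (bond order 0.80), C4-O7 is 2.41 Å long (0.03).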